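`COC(=O)[C:7]1([C:4](=O)[N:9]=[N+:1]=[N-:3])CC1>>COC(=O)[C:7]1([N:9]=[C:4]=O)CC1.[N:1]#[N:3]`

`COC[C:7]1([C:4](=O)[N:9]=[N+:1]=[N-:3])CC1>>COC[C:7]1([N:9]=[C:4]=O)CC1.[N:1]#[N:3]`

The pair shown is made of two reactions of a single class: from left to right as drawn, a Curtius rearrangement each time.

The single change between the two structures is the group on C7: a methoxycarbonyl group in the methoxycarbonyl member, a methoxymethyl group in the methoxymethyl member. Each left-hand side is one molecule built on a three-membered carbon ring. One ring carbon, C7, carries that group and the carbonyl carbon C4, and C4 bears the azide group, with its nitrogens N9, N1 and N3 in a chain. Each right-hand side holds two molecules. One is an isocyanate, in which C7 carries N9 and N9 is joined to C4. The other is dinitrogen, made of N1 and N3. Between the two sides, C7-N9 forms, while C7-C4 and N9-N1 break. C4-N9 rises to a double bond, and N1-N3, drawn double on the left, is a triple bond on the right. The changed group is bonded directly to C7 on both sides, by its carbonyl carbon in the methoxycarbonyl member and by its methylene carbon in the methoxymethyl member. On the left-hand side its neighbour on C7 is C4; on the right-hand side that neighbour is N9.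

Only the kind of energy changes; level and medium stay B3LYP-D3(BJ)/def2-SVP and the gas phase; two reaction energies within 1.0 kcal/mol of each other are too close to call; otherwise the more negative one is named as the lower; reactants and products keep the structures optimised at B3LYP-D3(BJ)/def2-SVP, where their harmonic frequencies are computed as well; right-hand side less left-hand side, taken between the separate, relaxed molecules of the two sides: that is either member's reaction energy; in the zero-point-corrected energy each molecule's electronic energy is raised by the zero-point energy of its harmonic vibrations.

Taken in electronic energy, the reaction energy is -45.2 kcal/mol in the methoxycarbonyl member's case and -41.7 kcal/mol in the methoxymethyl member's: a difference of 3.5 kcal/mol, and the methoxycarbonyl member lies lower.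

The reaction energies in the zero-point-corrected energy are -47.8 kcal/mol (the methoxycarbonyl member) and -44.4 kcal/mol (the methoxymethyl member): a difference of 3.4 kcal/mol, and the methoxycarbonyl member lies lower.

Run the methoxymethyl member's reaction forwards and the methoxycarbonyl member's backwards, on paper: the energy of that exchange is the methoxymethyl member's reaction energy less the methoxycarbonyl member's.

From electronic energy to the zero-point-corrected energy, -2.6 kcal/mol is the shift of the methoxycarbonyl member's reaction energy and -2.7 kcal/mol that of the methoxymethyl member's; the difference reads +3.5 kcal/mol in electronic energy and +3.4 kcal/mol in the zero-point-corrected energy and so changes by 0.1 kcal/mol.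

For 297 pairs from 203 reactions of the class, by size, reaction energies shift by 2.6 kcal/mol in the median and differences change by 0.1 kcal/mol; eight in ten differences change by no more than 0.2 kcal/mol; for the 148 pairs that can be ranked in electronic energy, the ranking in the zero-point-corrected energy is the same in 138, reversed in none and too close to call in 10; this pair is part of that count.

For a pair of the class that was not counted, no correction is applied: the difference in electronic energy is taken over in the zero-point-corrected energy, and eight times out of ten that misses by 0.2 kcal/mol or less; in 138 of the 148 ranked pairs the lower member stays the same; the 0.1 kcal/mol of a difference compares with 2.6 kcal/mol for a reaction energy on its own: at least double; the 0.2 kcal/mol reflects how the differences scatter, not how accurate the harmonic treatment is.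

This pair's own difference changes by 0.1 kcal/mol between the two settings, within the rule's 0.2 kcal/mol; the methoxycarbonyl member stays the lower member, in electronic energy and in the zero-point-corrected energy.

How often such an estimate holds was counted on some computed cases of the class; for further cases it may hold less often.

The electronic reaction energies are better taken from ωB97M-V/def2-TZVP, which on the same geometries gives -53.9 kcal/mol for the methoxycarbonyl member and -51.2 kcal/mol for the methoxymethyl member.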